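`COCC(COC)[S@@H+:7][SiH2-:3]>>COCC(COC)[S:7][SiH3:3]`

`Clc1cccc(C(c2cccc(Cl)c2)[S@H+:7][SiH2-:3])c1>>Clc1cccc(C(c2cccc(Cl)c2)[S:7][SiH3:3])c1`

The pair shown is made of two reactions of a single class: each time, from left to right as drawn, a shift of a hydrogen from sulfur to silicon in the Lewis adduct of a silylene with a single thiol molecule, the second half of the insertion into the S-H bond, computed in the gas phase.

The single change between the two structures lies in the pair of like groups on the carbon bound to S7: the methoxymethyl member carries two methoxymethyl groups there, and the 3-chlorophenyl member carries two 3-chlorophenyl rings. On the left-hand side of each reaction stands the adduct. Its sulfur S7 bears that carbon, the silicon Si3 and the hydrogen H7, with a positive formal charge on S7 and a negative formal charge on Si3, and Si3 carries two hydrogens of its own. On the right-hand side stands an uncharged molecule in which S7 bears the same carbon and Si3, while Si3 carries three hydrogens, the former H7 among them. The right-hand side has a new bond, Si3-H7; the S7-H7 bond of the left-hand side is gone. Both reactions share this change. The varied groups stand next to S7 on both sides of each reaction, separated from it by the carbon that bears them: each methoxymethyl group is attached to that carbon through its methylene carbon, and each 3-chlorophenyl ring through a ring carbon, with the chlorine at the meta position of the ring.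

Right-hand side less left-hand side, taken between the reactant and the product, each at its lowest located minimum: that is either member's reaction energy; structures are not part of the comparison: reactants and products are the gas-phase ones in both media; lower means further towards the negative; at 1.0 kcal/mol or less apart, two reaction energies are too close to call; only the medium changes; the reaction energies stay electronic and at B3LYP-D3(BJ)/def2-SVP.

The methoxymethyl member's reaction energy in the gas phase amounts to -44.0 kcal/mol, the 3-chlorophenyl member's to -44.6 kcal/mol, 0.6 kcal/mol from each other: no lower member is named.

In a conductor-like polarizable continuum model of acetonitrile the reaction energy of the methoxymethyl member is -41.4 kcal/mol and that of the 3-chlorophenyl member -39.7 kcal/mol: the methoxymethyl member is lower in reaction energy by 1.7 kcal/mol.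

The 3-chlorophenyl member's reaction energy less the methoxymethyl member's equals the energy of an exchange on paper, in which the 3-chlorophenyl member's reaction runs forwards and the methoxymethyl member's backwards.

On going from the gas phase to the conductor-like model of acetonitrile the reaction energy of the methoxymethyl member shifts by +2.6 kcal/mol, the one of the 3-chlorophenyl member by +4.9 kcal/mol; the difference between the two changes by 2.3 kcal/mol, from -0.6 kcal/mol to +1.7 kcal/mol.

For 123 counted pairs from 117 reactions of the class, this change of medium shifts a reaction energy by 4.3 kcal/mol and the difference within a pair by 0.5 kcal/mol, median sizes; in eight pairs out of ten the difference changes by at most 0.9 kcal/mol; of 60 pairs with a lower member in the gas phase, that member is still the lower in the conductor-like model of acetonitrile in 38, the other one in none, and the call is too close in 22; this pair is one of the pairs counted for the class.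

If a pair is a new one of this class, no correction is applied: the difference in the gas phase is taken over in the conductor-like model of acetonitrile, and eight times out of ten that misses by 0.9 kcal/mol or less; in 38 of the 60 ranked pairs the lower member stays the same; single reaction energies are shifted at least twice as much, 4.3 kcal/mol against 0.5 kcal/mol in the median; the 0.9 kcal/mol reflects how the differences scatter, not how accurate the continuum model is.

This pair's own difference changes by 2.3 kcal/mol between the two settings, outside the rule's 0.9 kcal/mol; no ranking can be given in the gas phase; in the conductor-like model of acetonitrile the methoxymethyl member is the lower.

How often such an estimate holds was counted on some computed cases of the class; for further cases it may hold less often.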